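`CC(=O)N1[CH2:3][CH:9]=[C:8](c2ccccc2F)[CH2:5]1`

Start with what you can read off the ring as drawn. C3 and C5 are both bonded to the ring nitrogen, and that nitrogen carries an acetyl group. C5 is joined to C8, which bears the fluorophenyl group, and C3 is joined to C9, which carries the double bond to C8. H3 is on C3 and H5 is on C5. Here is the step: `CC(=O)N1[CH2:3][CH:9]=[C:8](c2ccccc2F)[CH2:5]1>>CC(=O)n1[cH:3][cH:9][c:8](-c2ccccc2F)[cH:5]1.[H][H]`. As drawn, from left to right, this step is a loss of dihydrogen from a five-membered ring (a 1,4-elimination across the ring). What must change? Two bonds break, H3-C3 and C5-H5, and one bond forms, H3-H5.

What would a forecaster say from the structures alone? The forecaster reasoned that the barrier would come from stretching two carbon-hydrogen bonds before the new bond could give anything back. It argued that the two hydrogens would have to reach each other across the ring. The forecaster expected C5-H5 to change before H3-H5, since the new bond should become appreciable only once the hydrogens were nearly at bonding distance. The forecaster judged that the transition state should be central, with broken and formed bonds roughly balanced. The forecaster concluded that no intermediate should appear and that the path should run in one stage.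

Now walk along the path from the reactant end. Unless something else is named, an energy here is an electronic energy at B3LYP-D3(BJ)/def2-SVP in the gas phase and a barrier is counted from the minimum at the reactant end of the path. Bond orders are Wiberg bond orders in the IAO basis. Look at the three bonds H3-H5, H3-C3 and C5-H5 here: the point at 27% of the stretch of the path in which the bonds change has an electronic energy at B3LYP-D3(BJ)/def2-SVP in the gas phase of 53.8 kcal/mol above the minimum at the reactant end of the path, with 1.25 Å for H3-H5 (bond order 0.24), 1.42 Å for H3-C3 (0.63), 1.40 Å for C5-H5 (0.64).

Where does the transition state lie? The transition state lies at 36% of the stretch of the path in which the bonds change. The blind forecast that the transition state would be central holds: judged by how far the bond changes have come at the transition state, 46% on average (under 40% early, over 60% late), the transition state is central; the per cent of the stretch says where it lies on the way, which is another measure. What about the two bonds that break, at that saddle point? At the transition state, H3-C3 and C5-H5 are about equally far along.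

How high does the path reach? The calculation arrives at a 59.5 kcal/mol barrier above the minimum at the reactant end of the path, in electronic energy at ωB97M-V/def2-TZVP//B3LYP-D3(BJ)/def2-SVP in the gas phase. Right beside that figure stands a 57.1 kcal/mol barrier above the minimum at the reactant end of the path, in electronic energy at B3LYP-D3(BJ)/def2-SVP in the gas phase. The blind forecast of 42.0 kcal/mol for the barrier in electronic energy above the minimum at the reactant end of the path at B3LYP-D3(BJ)/def2-SVP in the gas phase turned out 15.1 kcal/mol too low.

Do the bonds change together or one after the other? Along the path H3-C3 and C5-H5 change together, and along the path H3-C3 and H3-H5 change together. On the sequence, the blind forecast that C5-H5 would change before H3-H5 along the path does not hold: along the path C5-H5 and H3-H5 change together. As for the overall shape of the path, the forecast that the path would run in one stage holds: along the path the bonds change in one stage.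

Turn now to H5 and H3 once more: the point at 94% of the stretch of the path in which the bonds change has an electronic energy at B3LYP-D3(BJ)/def2-SVP in the gas phase of 29.2 kcal/mol above the minimum at the reactant end of the path, with 0.77 Å for H3-H5 (bond order 0.92), 2.09 Å for H3-C3 (0.05), 2.07 Å for C5-H5 (0.05). The point at 94% of that stretch is not the path's end: its energy stands 15.8 kcal/mol above the minimum at the product end of the path. The calculation gives a reaction energy of 13.4 kcal/mol between the minima at the two ends of the path, in electronic energy at B3LYP-D3(BJ)/def2-SVP in the gas phase.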